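In the bicyclic reactant `CC(=O)N(C)[C@@]1(C)C[C@:3]2(C)[N:7]=[N:8][C@H:4]1[N:2]=[N:1]2`, C3 carries a methyl group and C4 carries one hydrogen. The carbon next to C4 is quaternary: it bears a methyl group and the nitrogen of an amide, and that nitrogen also has a methyl and an acetyl group. A methylene joins this quaternary carbon to C3. Two further bridges link C3 and C4, each made of two nitrogens, and N1-N2 and N8-N7 are both drawn as nitrogen-nitrogen double bonds. The step as drawn is `CC(=O)N(C)[C@@]1(C)C[C@:3]2(C)[N:7]=[N:8][C@H:4]1[N:2]=[N:1]2>>CC(=O)N(C)[C@@]1(C)C[C:3](C)=[N:7][N:8]=[CH:4]1.[N:2]#[N:1]`. As drawn, from left to right, this step is a retro-Diels-Alder loss of dinitrogen from the bicyclic adduct of an azine and an alkene.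

Two bonds break, C3-N1 and N2-C4, and the N1-N2 unit leaves as dinitrogen. C3-N7 and C4-N8 each rise to a double bond, and N8-N7 drops to a single bond. No bond of the amide group changes as drawn.

The forecaster pictured a single cyclic shift of electrons that would break both carbon-nitrogen bonds in one event. It expected those two bonds to behave alike, and it reasoned that the remaining azo bridge should lower the barrier by letting a conjugated ring develop as the bonds lengthen. The forecaster judged that the strong triple bond of dinitrogen would pull the reaction toward products. It reasoned that opening the compact cage should add to that pull, and that the conjugated product ring should stabilise the products further.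

Barriers are counted from the reactant at its lowest located minimum; unless something else is named they are given in electronic energy, in the gas phase, at ωB97M-V/def2-TZVP//B3LYP-D3(BJ)/def2-SVP. For this saddle point the calculation arrives at a barrier of 12.6 kcal/mol in electronic energy above the reactant at its lowest located minimum at ωB97M-V/def2-TZVP//B3LYP-D3(BJ)/def2-SVP in the gas phase. The blind forecast of 27.0 kcal/mol for the barrier in electronic energy above the reactant at its lowest located minimum at ωB97M-V/def2-TZVP//B3LYP-D3(BJ)/def2-SVP in the gas phase was 14.4 kcal/mol too high.

A second question is how the number moves with the method. Keeping the structures of the saddle point and of the minima on both sides as B3LYP-D3(BJ)/def2-SVP gave them, the barrier in electronic energy above the reactant at its lowest located minimum in the gas phase is 10.0 kcal/mol at B3LYP-D3(BJ)/def2-SVP, 9.5 kcal/mol at B3LYP/6-31G(d), 13.0 kcal/mol at ωB97X-D/6-311+G(d,p), 12.9 kcal/mol at ωB97X-D/def2-TZVP and 12.6 kcal/mol at ωB97M-V/def2-TZVP. Each of the other levels can then be set against the level that produced the geometries. Going from B3LYP-D3(BJ)/def2-SVP to B3LYP/6-31G(d)//B3LYP-D3(BJ)/def2-SVP, in electronic energy in the gas phase, moves the barrier, counted from the reactant at its lowest located minimum, by 0.6 kcal/mol, which counts as about the same. Next, going from B3LYP-D3(BJ)/def2-SVP to ωB97X-D/6-311+G(d,p)//B3LYP-D3(BJ)/def2-SVP, in electronic energy in the gas phase, raises the barrier, counted from the reactant at its lowest located minimum, by 3.0 kcal/mol. In the same comparison, going from B3LYP-D3(BJ)/def2-SVP to ωB97X-D/def2-TZVP//B3LYP-D3(BJ)/def2-SVP, in electronic energy in the gas phase, raises the barrier, counted from the reactant at its lowest located minimum, by 2.9 kcal/mol.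

Last comes the medium, and four continuum calculations speak to it. Going from the gas phase to a conductor-like polarizable continuum model of acetonitrile at B3LYP-D3(BJ)/def2-SVP, in electronic energy, moves the barrier, counted from the reactant at its lowest located minimum, by 0.3 kcal/mol, which counts as about the same, and going from the gas phase to the SMD (solvation model based on density) continuum model of acetonitrile at B3LYP-D3(BJ)/def2-SVP, in electronic energy, moves the barrier, counted from the reactant at its lowest located minimum, by 0.0 kcal/mol, which counts as about the same. A second solvent comes next. Going from the gas phase to a conductor-like polarizable continuum model of toluene at B3LYP-D3(BJ)/def2-SVP, in electronic energy, moves the barrier, counted from the reactant at its lowest located minimum, by 0.1 kcal/mol, which counts as about the same, and going from the gas phase to the SMD (solvation model based on density) continuum model of toluene at B3LYP-D3(BJ)/def2-SVP, in electronic energy, moves the barrier, counted from the reactant at its lowest located minimum, by 0.0 kcal/mol, which counts as about the same.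

Where the step leads is the remaining question. The step has a reaction energy in electronic energy between the minima at the two ends of the path at B3LYP-D3(BJ)/def2-SVP in the gas phase that comes to -33.2 kcal/mol. The path shows a reaction energy in electronic energy between the minima at the two ends of the path at ωB97M-V/def2-TZVP//B3LYP-D3(BJ)/def2-SVP in the gas phase that comes to -35.2 kcal/mol. The reaction has a reaction energy in electronic energy between the separate, relaxed molecules of the two sides at ωB97M-V/def2-TZVP//B3LYP-D3(BJ)/def2-SVP in the gas phase that comes to -36.9 kcal/mol. The blind forecast of -48.0 kcal/mol for the reaction energy in electronic energy between the separate, relaxed molecules of the two sides at ωB97M-V/def2-TZVP//B3LYP-D3(BJ)/def2-SVP in the gas phase was 11.1 kcal/mol too low.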